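`c1ccc([C:9]#[N+:6][S-:1])cc1.c1coc(C[C:8]#[CH:2])n1>>c1ccc(-[c:9]2[n:6][s:1][c:8](Cc3ncco3)[cH:2]2)cc1`

`c1ccc([C:9]#[N+:6][S-:1])cc1.CC(=O)OCC[C:8]#[CH:2]>>CC(=O)OCC[c:8]1[s:1][n:6][c:9](-c2ccccc2)[cH:2]1`

As drawn, from left to right, either reaction is a 1,3-dipolar cycloaddition of a nitrile sulfide to an alkyne.

The nitrile sulfide is the same in the oxazol-2-yl member and the acetoxymethyl member: benzonitrile sulfide, a chain of S1, N6 and C9 with a phenyl ring on C9, a triple bond C9-N6, a formal positive charge on N6 and a formal negative charge on S1. The alkyne is terminal in both: C2 carries a hydrogen, C8 carries a methylene carbon, and the two are joined by the triple bond C2-C8. Two bonds form in each reaction, C9-C2 and S1-C8, and no bond breaks. C9-N6 and C2-C8, triple bonds in the reactants, stand as ring bonds in the products. Each product is an isothiazole, a five-membered ring with a sulfur and a nitrogen side by side. The ring runs S1, N6, C9, C2, C8 and back to S1, with the phenyl ring on C9 and the hydrogen on C2.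

The one change lies in the side chain of the alkyne. On the methylene carbon attached to C8, the oxazol-2-yl member bears an oxazole ring, bound through the ring carbon between oxygen and nitrogen. At that position the acetoxymethyl member bears a second methylene carbon carrying the oxygen of an acetate ester. The changed group therefore stands on no reacting atom: one methylene carbon separates it from C8, and it passes unaltered into the product.

The numbers compared are electronic energies at B3LYP-D3(BJ)/def2-SVP; no lower barrier is named where the two lie within 1.0 kcal/mol; the zero of both barriers is the separated molecules; each structure is the one optimised in the gas phase, with the solvent model added by a single-point calculation.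

For the oxazol-2-yl member the barrier in the gas phase is 6.7 kcal/mol, for the acetoxymethyl member it is 5.4 kcal/mol: the two lie 1.3 kcal/mol apart, and the acetoxymethyl member has the lower barrier.

In a conductor-like polarizable continuum model of acetonitrile, the oxazol-2-yl member has a barrier of 9.3 kcal/mol and the acetoxymethyl member one of 9.3 kcal/mol; to the tenth there is no gap: too close to call.

Set against the gas phase, the conductor-like model of acetonitrile moves the oxazol-2-yl member's barrier by +2.6 kcal/mol and the acetoxymethyl member's by +3.9 kcal/mol; the gap, the acetoxymethyl member's barrier less the oxazol-2-yl member's, goes from -1.3 kcal/mol to 0.0 kcal/mol: a move of 1.3 kcal/mol.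

For the 343 pairs counted in this class, which 273 reactions make up, 2.4 kcal/mol is the median size of a barrier's move and 0.2 kcal/mol that of a gap's; eight of ten gaps move by 0.6 kcal/mol or less; of the 116 pairs whose gap is called in the gas phase, the order in the conductor-like model of acetonitrile is the same in 87, the reverse in none and too close to call in 29; the count takes in this pair too.

As for a further pair of this class, what the gap is in the gas phase serves as the estimate in the conductor-like model of acetonitrile, and eight of ten stay within 0.6 kcal/mol of that; against a gap's 0.2 kcal/mol, a barrier's own median move is 2.4 kcal/mol: twice as much or more; what is counted is what the change of medium does to a pair's gap, not the error of the continuum model.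

For this pair the gap's move is 1.3 kcal/mol: beyond the 0.6 kcal/mol that covers eight cases of ten; and the order that is called in the gas phase cannot be called in the conductor-like model of acetonitrile.

How often such an estimate holds was counted on some computed cases of the class; for further cases it may hold less often.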